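A: Faced with `CC/[N:4]=[C:6](\C)[O:3][C:7](=O)C1CCC1>>CC[N:4]([C:6](C)=[O:3])[C:7](=O)C1CCC1`, the forecaster thought that the acyl group on O3 would move across to N4. As drawn, from left to right, this step is a Mumm rearrangement.

B: What can be read off the drawing alone?

A: O3 links C6 to C7. C7 is a carbonyl carbon attached to the cyclobutane ring, C6 carries a methyl group, and N4 carries an ethyl group and a double bond to C6. N4-C7 forms and O3-C7 breaks. C6-O3 rises to a double bond and C6-N4 drops to a single bond.

B: What roles did the forecaster hand out?

A: The forecaster reasoned that N4 would act as the nucleophile, with C7 under attack and O3 as the leaving group. It pictured N4, C6, O3 and C7 held in one tight ring at the transition state.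

B: What would the height of the barrier depend on?

A: The forecaster expected that tight ring to be costly. It also reasoned, mistakenly, that the lone pair on N4 would lie on the ethyl side, away from C7; in the drawn E isomer it already lies on the same side as O3 and its acyl group. On that mistaken premise, the carbon-nitrogen double bond would have to twist to bring that lone pair toward C7. The forecaster argued that both costs should push the barrier up. It reasoned that the new carbonyl between C6 and O3 should pay for much of the breaking of O3-C7.

B: Would the substituents matter?

A: The forecaster judged the cyclobutyl group a plain alkyl group that should neither help nor hurt at C7. It thought the methyl and ethyl groups would donate only mildly. The forecaster concluded with a single figure for the barrier.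

B: And what should the transition state look like?

A: The forecaster expected N4-C7 to be partly made and O3-C7 to be stretched but still substantially bonded, with C7 shared between N4 and O3. It guessed a length for each of these two bonds. The forecaster reasoned that the ring should keep bond making and bond breaking comparably advanced, and it concluded that the saddle point would be central.

B: Then to the calculation. How high is the climb?

A: Unless something else is named, barriers are counted from the reactant at its lowest located minimum and given in free energy (harmonic, 1 atm), in the gas phase, at ωB97M-V/def2-TZVP//B3LYP-D3(BJ)/def2-SVP. The calculation gives a barrier of 19.4 kcal/mol above the reactant at its lowest located minimum, in free energy (harmonic, 1 atm) at ωB97M-V/def2-TZVP//B3LYP-D3(BJ)/def2-SVP in the gas phase. The blind forecast of 30.0 kcal/mol for the barrier in free energy (harmonic, 1 atm) above the reactant at its lowest located minimum at ωB97M-V/def2-TZVP//B3LYP-D3(BJ)/def2-SVP in the gas phase lies 10.6 kcal/mol over the calculated value.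

B: Where does the path finish in energy?

A: The step has a reaction energy that comes to -13.5 kcal/mol between the reactant and the product, each at its lowest located minimum, in free energy (harmonic, 1 atm) at ωB97M-V/def2-TZVP//B3LYP-D3(BJ)/def2-SVP in the gas phase.

B: Take the bond being made. What distances does it show?

A: The optimised structures have an N4-C7 distance of 1.42 Å at the product end of the path and an N4-C7 distance of 1.90 Å at the transition state. The forecast of 1.98 Å for N4-C7 is 0.08 Å longer than the calculated value and counts as a hit.

B: And the bond being lost?

A: Here the path begins with an O3-C7 distance of 1.39 Å at the reactant end of the path and passes through an O3-C7 distance of 1.75 Å at the transition state. The forecast of 1.80 Å for O3-C7 is 0.05 Å longer than the calculated value and counts as a hit.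

B: How is charge placed on the three atoms involved?

A: The charges are IAO charges and the bond orders are of Wiberg's kind, in the IAO basis, at B3LYP-D3(BJ)/def2-SVP. The carbonyl carbon appears with C7 with a charge of 0.53 e at the reactant end of the path and C7 with a charge of 0.49 e at the transition state. For the oxygen the path has O3 with a charge of -0.33 e at the reactant end of the path and O3 with a charge of -0.44 e at the transition state. The nitrogen comes in as N4 with a charge of -0.33 e at the reactant end of the path and N4 with a charge of -0.28 e at the transition state.

B: How far have the bonds come at the saddle point?

A: The computed structure has N4-C7 with a bond order of 0.43 and O3-C7 with a bond order of 0.49. Around C6 stand C6-O3 with a bond order of 1.28 and C6-N4 with a bond order of 1.56. N4-C7 has made 39% of its change in bond order, and O3-C7 has made 50% of its change in bond order. On average the two forming and breaking bonds stand at 45% of their change in bond order. The calculation also has a synchronicity of 0.88 at the transition state. The blind forecast that the transition state would be central holds: the saddle point is central.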